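The step `C[C:5](C)=[N+:2]=[N-:1].c1cc(C[C:7]#[CH:9])co1>>C[C:5]1(C)[N:2]=[N:1][CH:9]=[C:7]1Cc1ccoc1` has to make two bonds, C5-C7 and N1-C9. C5 is the diazo carbon and carries two methyl groups, and N1 is the terminal nitrogen, joined to the central nitrogen N2. C9 is the terminal alkyne carbon and bears a hydrogen. C7 is the inner alkyne carbon and bears the methylene group that links the alkyne to the furan ring. C5-N2 drops to a single bond. C7-C9 goes from the triple bond of the alkyne to a double bond. Every atom of both molecules stays in the product, where C5, N2, N1, C9 and C7 stand in one ring. The step drawn here, read from left to right, is a 1,3-dipolar cycloaddition of a diazo compound to an alkyne.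

The saddle point and the minima on both sides were optimised at B3LYP-D3(BJ)/def2-SVP in the gas phase, and at that saddle point the reacting atoms form a ring of five atoms. Every other level named here is a single point on those structures. How high is the barrier, and how far does its number differ from level to level? What energy separates the two sides of the step? The level is B3LYP-D3(BJ)/def2-SVP in the gas phase and the energies are given in electronic energy, unless something else is named; a barrier is counted from the separated molecules.

The shifts come ahead of the barriers. Start from the dispersion term of the geometry's own level: at B3LYP-D3(BJ)/def2-SVP, in electronic energy, the D3(BJ) dispersion term lowers the barrier, counted from the separated molecules, by 7.7 kcal/mol. Altering the basis set alone is the next step along the names. In the single point, in electronic energy in the gas phase, the change from B3LYP-D3(BJ)/def2-SVP to B3LYP-D3(BJ)/def2-TZVP//B3LYP-D3(BJ)/def2-SVP raises the barrier, counted from the separated molecules, by 2.1 kcal/mol. A different functional on the basis set of the geometry's own level comes next. The calculation states that in electronic energy in the gas phase, the change from B3LYP-D3(BJ)/def2-SVP to PBE0-D3(BJ)/def2-SVP//B3LYP-D3(BJ)/def2-SVP moves the barrier, counted from the separated molecules, by 0.4 kcal/mol, which counts as about the same. Both parts of the name differ in the two remaining levels. Here in electronic energy in the gas phase, the change from B3LYP-D3(BJ)/def2-SVP to M06-2X/6-31G(d)//B3LYP-D3(BJ)/def2-SVP raises the barrier, counted from the separated molecules, by 1.9 kcal/mol. For the last single point, in electronic energy in the gas phase, the change from B3LYP-D3(BJ)/def2-SVP to ωB97X-D/6-311+G(d,p)//B3LYP-D3(BJ)/def2-SVP raises the barrier, counted from the separated molecules, by 3.1 kcal/mol.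

What are the barriers themselves, in the same order of levels? The geometry's own level yields a 10.7 kcal/mol barrier at B3LYP-D3(BJ)/def2-SVP in the gas phase, in electronic energy, above the separated molecules. With the dispersion term left out, the calculation gives an 18.4 kcal/mol barrier at B3LYP/def2-SVP//B3LYP-D3(BJ)/def2-SVP in the gas phase, in electronic energy, above the separated molecules. Next in the row is a 12.8 kcal/mol barrier at B3LYP-D3(BJ)/def2-TZVP//B3LYP-D3(BJ)/def2-SVP in the gas phase, in electronic energy, above the separated molecules. Then comes a 10.3 kcal/mol barrier at PBE0-D3(BJ)/def2-SVP//B3LYP-D3(BJ)/def2-SVP in the gas phase, in electronic energy, above the separated molecules. The third of the single points with a dispersion-free name or a new basis set in this row is a 12.6 kcal/mol barrier at M06-2X/6-31G(d)//B3LYP-D3(BJ)/def2-SVP in the gas phase, in electronic energy, above the separated molecules. The row closes with a 13.8 kcal/mol barrier at ωB97X-D/6-311+G(d,p)//B3LYP-D3(BJ)/def2-SVP in the gas phase, in electronic energy, above the separated molecules.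

Now the two ends of the step, the separated molecules and the ring product, taken in the same order. The geometry's own level yields a -57.9 kcal/mol reaction energy at B3LYP-D3(BJ)/def2-SVP in the gas phase, in electronic energy, between the separate, relaxed molecules of the two sides. With the dispersion term left out, the calculation has a -48.6 kcal/mol reaction energy at B3LYP/def2-SVP//B3LYP-D3(BJ)/def2-SVP in the gas phase, in electronic energy, between the separate, relaxed molecules of the two sides. Next in the row is a -52.9 kcal/mol reaction energy at B3LYP-D3(BJ)/def2-TZVP//B3LYP-D3(BJ)/def2-SVP in the gas phase, in electronic energy, between the separate, relaxed molecules of the two sides. Then comes a -66.3 kcal/mol reaction energy at PBE0-D3(BJ)/def2-SVP//B3LYP-D3(BJ)/def2-SVP in the gas phase, in electronic energy, between the separate, relaxed molecules of the two sides. The single point after it has a -63.8 kcal/mol reaction energy at M06-2X/6-31G(d)//B3LYP-D3(BJ)/def2-SVP in the gas phase, in electronic energy, between the separate, relaxed molecules of the two sides. The row closes with a -62.1 kcal/mol reaction energy at ωB97X-D/6-311+G(d,p)//B3LYP-D3(BJ)/def2-SVP in the gas phase, in electronic energy, between the separate, relaxed molecules of the two sides.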